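`CC(C)C[C:8]1=[C:1](C)[CH2:5][S@@:7](=O)[O:9][CH2:4]1>>CC(C)C[C:8]([C:1](C)=[CH2:5])=[CH2:4].O=[S:7]=[O:9]`

`COC(=O)[C:8]1=[C:1](C)[CH2:5][S@:7](=O)[O:9][CH2:4]1>>COC(=O)[C:8]([C:1](C)=[CH2:5])=[CH2:4].O=[S:7]=[O:9]`

Read from left to right, both reactions drawn here are of one class: each is a retro-hetero-Diels-Alder loss of sulfur dioxide from a sultine to a diene.

What stays the same in both reactions is the six-membered sultine ring and the atoms that react in it. The ring runs through C8, C1, C5, S7, O9 and C4 and closes back to C8, with a double bond between C8 and C1. C1 carries a methyl group, C5 and C4 are methylene carbons, and S7 carries a further oxygen by a double bond. In the isobutyl member and the methoxycarbonyl member alike, two bonds break: C5-S7 and C4-O9. C1-C5 rises to a double bond, C8-C4 rises to a double bond, and C1-C8 drops to a single bond. O9-S7 rises to a double bond. The one group that is changed stands on C8: an isobutyl group in the isobutyl member, joined through its methylene carbon, and a methoxycarbonyl group in the methoxycarbonyl member, joined through its carbonyl carbon. C8 is an end of neither breaking bond, and it is bonded directly to C4, which loses O9. The products in each case are sulfur dioxide, holding S7, O9 and the further oxygen, and a diene whose four-carbon chain runs C5, C1, C8, C4, with the methyl group on C1 and the changed group on C8.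

Both levels use one set of geometries, optimised at B3LYP-D3(BJ)/def2-SVP; the numbers compared are electronic energies in the gas phase; both members' barriers are counted from the reactant at its lowest located minimum; which barrier is the lower is said only for gaps over 1.0 kcal/mol. Each member's transition state is the exo one; the endo paths are not compared here.

At B3LYP-D3(BJ)/def2-SVP one finds a barrier of 22.7 kcal/mol for the isobutyl member and of 18.9 kcal/mol for the methoxycarbonyl member: the two lie 3.8 kcal/mol apart, and the methoxycarbonyl member has the lower barrier.

The isobutyl member comes to a barrier of 17.8 kcal/mol at B3LYP-D3(BJ)/def2-TZVP, the methoxycarbonyl member to one of 15.3 kcal/mol: the methoxycarbonyl member has the lower barrier, by 2.5 kcal/mol.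

Between B3LYP-D3(BJ)/def2-SVP and B3LYP-D3(BJ)/def2-TZVP the two barriers move by -4.9 kcal/mol (the isobutyl member) and -3.6 kcal/mol (the methoxycarbonyl member); taken as the methoxycarbonyl member's barrier less the isobutyl member's, the gap is -3.8 kcal/mol at B3LYP-D3(BJ)/def2-SVP and -2.5 kcal/mol at B3LYP-D3(BJ)/def2-TZVP, a move of 1.3 kcal/mol.

With 289 pairs of 249 reactions of this class counted, a single barrier moves by a median of 4.3 kcal/mol, the gap of a pair by a median of 0.4 kcal/mol, signs left aside; eight of ten gaps stay within 0.9 kcal/mol; of the 148 pairs whose gap is called at B3LYP-D3(BJ)/def2-SVP, the order at B3LYP-D3(BJ)/def2-TZVP is the same in 131, the reverse in none and too close to call in 17; this pair is one of those counted.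

If a further pair of this class is in question, the gap at B3LYP-D3(BJ)/def2-SVP stands for the gap at B3LYP-D3(BJ)/def2-TZVP, give or take 0.9 kcal/mol in eight cases of ten; the barriers themselves move at least twice as far: 4.3 kcal/mol in the median against 0.4 kcal/mol; these numbers leave aside how near either level comes to the truth.

This pair's own move of the gap, 1.3 kcal/mol, lies beyond the 0.9 kcal/mol that covers eight cases of ten; and the order stands: the lower barrier is the methoxycarbonyl member's at B3LYP-D3(BJ)/def2-SVP and at B3LYP-D3(BJ)/def2-TZVP.

How often such an estimate holds was counted on some computed cases of the class; for further cases it may hold less often.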